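What changes, atom by atom, when this ring and this alkene combine?

Start with the reaction as drawn: `COC(=O)[c:3]1c(=O)o[cH:5][cH:2][cH:1]1.O=[N+]([O-])[CH:9]=[CH2:6]>>COC(=O)[C@:3]12C(=O)O[C@H:5]([CH:2]=[CH:1]1)[C@@H:9]([N+](=O)[O-])[CH2:6]2`.

As drawn, from left to right, this step is a Diels-Alder reaction of a 2-pyrone with an alkene.

Begin with the groups at the reacting atoms. The ring of the left-hand molecule has six atoms, one of them oxygen. In that ring, C3 carries the methyl ester group and is bonded to the ring carbonyl carbon, while C5 carries one hydrogen and is bonded to the ring oxygen. Between these two atoms lie C1 and C2, and the ring is drawn with the double bonds C3-C1 and C2-C5, joined through the single bond C1-C2. In the alkene partner, C9 carries the nitro group and one hydrogen, and C6 is a methylene end with two hydrogens.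

Now read across to the right-hand side. C3-C6 forms, linking the ester-bearing carbon to the methylene end. C5-C9 forms, linking the carbon beside the ring oxygen to the nitro-bearing carbon. C3-C1 drops to a single bond, and C2-C5 drops to a single bond as well. C1-C2 rises to a double bond. C6-C9 drops to a single bond. No bond breaks in the drawing, and no atom leaves.

The product, `COC(=O)[C@@:3]12[CH:1]=[CH:2][C@@H:5](OC1=O)[C@@H:9]([N+](=O)[O-])[CH2:6]2`, is one bicyclic molecule. C3 and C5 are its bridgeheads, linked by three bridges of two atoms each: C1 and C2; the carbonyl carbon and the ring oxygen; C6 and C9. The drawing gives C3, C5 and C9 a defined configuration.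

Each reaction energy is taken between the separate, relaxed molecules of the two sides; electronic energies in the gas phase are used throughout; only the level of the energy changes: the geometries are those of B3LYP-D3(BJ)/def2-SVP.

This step's reaction energy is -26.9 kcal/mol at B3LYP-D3(BJ)/def2-SVP and -31.9 kcal/mol at ωB97M-V/def2-TZVP: the reaction energy shifts by -5.0 kcal/mol.

In this class, with 317 steps counted, the median shift is -5.2 kcal/mol and eight of ten fall between -6.4 kcal/mol and -4.2 kcal/mol; among those counted, this step lies inside that span.

As to a further step of the class, the estimate of the reaction energy at ωB97M-V/def2-TZVP is the value at B3LYP-D3(BJ)/def2-SVP less 5.2 kcal/mol, usually to within 1.2 kcal/mol (how far the span above reaches from its median); the margin tells how well the one level can stand in for the other in this class, not how accurate either is.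

This step by the rule: -26.9 kcal/mol less 5.2 kcal/mol comes to -32.1 kcal/mol; the calculation at ωB97M-V/def2-TZVP has -31.9 kcal/mol, a gap of 0.2 kcal/mol, inside the margin.

How often such an estimate holds was counted on some computed cases of the class; for further cases it may hold less often.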